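Which bonds change in the step `C[C:7](=[CH:6]/N)/[C:5](O)=[CH:3]\C>>C[C:7]1=[C:5](O)[C@@H:3](C)[C@@H:6]1N`, and what is its barrier?

The ring of atoms in which the bonds change has four members at the saddle point: C3, C5, C7 and C6. The steps classed with this one are steps that start from one molecule, taken from a public data set and computed anew; they share one pattern of bonds with it: a carbon-carbon bond forms, a carbon-carbon single bond becomes a double bond and two carbon-carbon double bonds become single bonds. The class takes in which changing bonds share an atom and leaves out all else in a structure; in size the members go up to 10 non-hydrogen atoms.

The reactant is an open-chain diene. C5-C3 and C7-C6 are its two carbon-carbon double bonds, and C5-C7 is the single bond between them. C3, one end of the diene, bears a methyl group and one hydrogen. C5 bears a hydroxyl group and C7 a methyl group. C6, the other end, bears an amino group and one hydrogen. The two ends join: C6-C3 forms, the one new sigma bond of the step. In the same step C5-C3 drops to a single bond, C7-C6 drops to a single bond, and C5-C7 rises to a double bond. The product is a four-membered carbon ring with its double bond between C5 and C7, which puts the hydroxyl group and a methyl group on the two alkene carbons. C3 and C6 are now saturated ring carbons, and each is a stereocentre as drawn.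

Both barriers count from the minimum at the reactant end of the path, at B3LYP-D3(BJ)/def2-SVP in the gas phase, with geometries and harmonic frequencies of that level; in this class one molecule passes through the saddle point. The zero-point energy is the vibrational energy left at absolute zero; the saddle point's share less the starting point's is added to the electronic barrier. With zero-point energy the barrier of this step reads 47.6 kcal/mol, in electronic energy 48.9 kcal/mol: they differ by the correction, -1.3 kcal/mol. 344 steps counted for the class: a median correction of -1.3 kcal/mol, four in five between -1.8 kcal/mol and -0.8 kcal/mol; this step's correction lies inside that range. To estimate a further step of this class, take 1.3 kcal/mol off its electronic barrier and expect to be within 0.5 kcal/mol, as for at least four in five counted steps. On this step the rule predicts 47.6 kcal/mol, the calculation finds 47.6 kcal/mol, 0.0 kcal/mol away, inside the margin.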